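The pentafluorophenyl member is drawn as `Fc1c(F)c(F)c([C@@H:1]([CH3:5])[O:8][CH:7]=[O:2])c(F)c1F>>Fc1c(F)c(F)c([CH:1]=[CH2:5])c(F)c1F.[O:8]=[CH:7][OH:2]`, and the 2-fluorophenyl member as `Fc1ccccc1[C@@H:1]([CH3:5])[O:8][CH:7]=[O:2]>>Fc1ccccc1[CH:1]=[CH2:5].[O:8]=[CH:7][OH:2]`. Read from left to right, both reactions drawn here are of one class: each is an ester pyrolysis (syn elimination of an acid from a carboxylic or carbonic ester).

One thing differs between the two structures: the aryl group on C1. In the pentafluorophenyl member, each of the five ring carbons not bonded to C1 carries a fluorine atom. In the 2-fluorophenyl member, a single fluorine atom stands on a ring carbon next to the one bonded to C1, and the remaining four of these ring carbons carry hydrogen.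

Each reactant is a formate ester of a secondary benzylic alcohol. C1 bears the aryl group, a hydrogen, the methyl carbon C5 and the ester oxygen O8; O8 is bonded to the formyl carbon C7, which also carries the carbonyl oxygen O2.

In both reactions, the H5-O2 bond forms, while the H5-C5 and C1-O8 bonds break. C1-C5 rises to a double bond, O8-C7 rises to a double bond, and C7-O2 drops to a single bond. The reacting atoms C1, C5, H5, O2, C7 and O8 form a ring of six atoms at the transition state.

The changed group sits directly on C1, an atom that loses a bond, and its own atoms stand outside that ring. The products are formic acid, the same in both reactions, and a styrene that keeps the member's aryl group, with C1 and C5 as its vinyl carbons.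

Gaps of 1.0 kcal/mol or less are left uncalled; each structure is the one optimised at B3LYP-D3(BJ)/def2-SVP, whatever the level of its energy; either member's barrier starts from the reactant at its lowest located minimum; the kind of energy and the medium stay the same throughout: electronic energy, in the gas phase.

The barriers at B3LYP-D3(BJ)/def2-SVP are 44.8 kcal/mol for the pentafluorophenyl member and 43.5 kcal/mol for the 2-fluorophenyl member: the 2-fluorophenyl member has the lower one, by 1.3 kcal/mol.

At ωB97M-V/def2-TZVP the barrier is 51.3 kcal/mol for the pentafluorophenyl member and 49.6 kcal/mol for the 2-fluorophenyl member, a gap of 1.7 kcal/mol with the 2-fluorophenyl member as the lower.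

Between B3LYP-D3(BJ)/def2-SVP and ωB97M-V/def2-TZVP the two barriers move by +6.5 kcal/mol (the pentafluorophenyl member) and +6.1 kcal/mol (the 2-fluorophenyl member); taken as the 2-fluorophenyl member's barrier less the pentafluorophenyl member's, the gap is -1.3 kcal/mol at B3LYP-D3(BJ)/def2-SVP and -1.7 kcal/mol at ωB97M-V/def2-TZVP, a move of 0.4 kcal/mol.

Taking the counted pairs of the class together, 154 pairs of 164 reactions, a single barrier moves by a median of 4.7 kcal/mol, the gap of a pair by a median of 0.6 kcal/mol, signs left aside; eight of ten gaps keep within 1.1 kcal/mol; 102 of the pairs have a gap that is called at B3LYP-D3(BJ)/def2-SVP: at ωB97M-V/def2-TZVP the order is kept in 92 of these, turned round in none and too close to call in 10; the count holds this pair too.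

For a further pair of this class, carry the gap over from B3LYP-D3(BJ)/def2-SVP to ωB97M-V/def2-TZVP unchanged and allow 1.1 kcal/mol, which covers eight cases of ten; against a gap's 0.6 kcal/mol, a barrier's own median move is 4.7 kcal/mol: twice as much or more; none of these numbers says how accurate either level is.

This pair's own move of the gap, 0.4 kcal/mol, lies within the 1.1 kcal/mol of eight in ten; and the order stands: the lower barrier is the 2-fluorophenyl member's at B3LYP-D3(BJ)/def2-SVP and at ωB97M-V/def2-TZVP.

How often such an estimate holds was counted on some computed cases of the class; for further cases it may hold less often.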